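The reaction as drawn is `CO[C:5]1=[CH:1][C@H:9](c2ccncc2)[C:3]1=O>>CO[C:5](/[CH:1]=[CH:9]/c1ccncc1)=[C:3]=O`: a methoxy group sits on C5, a pyridyl group and one hydrogen on C9, one hydrogen on C1, and the carbonyl oxygen on C3.

As drawn, from left to right, this step is an electrocyclic ring opening of a cyclobutenone to a vinylketene.

What is the reactant? It is a four-membered carbon ring. C5 and C1 share the ring's double bond, C3 is the carbonyl carbon bonded to C5 and C9, and C9 is a stereocentre bonded to C1 and C3.

Where does the ring open? C3-C9 breaks, and the ring is lost with it. C5-C1 drops to a single bond.

What is new in the product? It is an open chain with two new double bonds. C3-C5 rises to a double bond, and C3, bearing C5 and the oxygen, is now the central carbon of the ketene. C1-C9 rises to a double bond, drawn trans, and C9 now bears one hydrogen, the pyridyl group and C1 alone.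

Geometries from B3LYP-D3(BJ)/def2-SVP; on them electronic energies in the gas phase, barriers from the minimum at the reactant end of the path. This step's barrier is 23.5 kcal/mol at B3LYP/def2-SVP and 23.6 kcal/mol at B3LYP-D3(BJ)/def2-SVP: it moves by +0.1 kcal/mol. Among the 96 steps of its class computed alike the median move is -0.6 kcal/mol; between -1.0 kcal/mol and -0.3 kcal/mol lie eight of ten: this step lies over the upper end of that span. For a next step computed alike expect the barrier at B3LYP-D3(BJ)/def2-SVP within 0.4 kcal/mol of its barrier at B3LYP/def2-SVP plus the class's median: in the class itself that held for eight of ten or more of the steps. Left as it stands, this step's 23.5 kcal/mol at B3LYP/def2-SVP lies 0.1 kcal/mol from its barrier at B3LYP-D3(BJ)/def2-SVP; the sum with the median, 22.9 kcal/mol, is 0.7 kcal/mol off, outside the allowance; for this one step adding the median widens the miss. The 96 steps counted include this step.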